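The bonds to be made and those to be given up are named by the atom labels of the reaction `O=[C:7]=[CH:2]C(F)(F)F.C1C[CH:8]=[CH:5]O1>>O=[C:7]1[C@H:2](C(F)(F)F)[C@H:5]2OCC[C@@H:8]12`. As drawn, from left to right, this step is a [2+2] cycloaddition of a ketene with an alkene to a cyclobutanone. C2-C5 and C7-C8 are the two new bonds. C2-C7 drops to a single bond, and C8-C5 drops to a single bond. On the left stands the ketene `O=[C:7]=[CH:2]C(F)(F)F`, in which C7 is doubly bonded both to the oxygen and to C2. C2 bears one hydrogen and the trifluoromethyl group. Its partner `[CH:8]1=[CH:5]OCC1` is a five-membered ring of one oxygen and four carbons, with one carbon-carbon double bond. In that partner C5 is bonded to the ring oxygen and one hydrogen, and C8 to a ring methylene and one hydrogen. On the right stands a single molecule, the cyclobutanone `O=[C:7]1[C@@H:8]2CCO[C@@H:5]2[C@H:2]1C(F)(F)F`, in which a four-membered ring and a five-membered ring share an edge. The carbonyl carbon of the product is C7, bonded to C2 and C8, and the shared edge is C8-C5. As drawn, C2, C5 and C8 each carry a defined configuration in the product. A reaction energy is the difference between the separate, relaxed molecules of the two sides; electronic energies in the gas phase are used throughout; only the level of the energy changes: the geometries are those of B3LYP-D3(BJ)/def2-SVP. This step's reaction energy is -26.2 kcal/mol at M06-2X/def2-TZVP and -28.7 kcal/mol at ωB97M-V/def2-TZVP; the shift is -2.5 kcal/mol. Within the class, over 85 counted steps, the median shift is -2.9 kcal/mol, with eight of ten between -3.6 kcal/mol and -2.5 kcal/mol; this step is among those counted and lies at the upper end of that span. For a further step in this class, take 2.9 kcal/mol off the value at M06-2X/def2-TZVP, and the result estimates its reaction energy at ωB97M-V/def2-TZVP, give or take 0.7 kcal/mol, as far as that span reaches from the median; it is the shift's spread that the margin measures: how near either level comes to the true value is another matter. On this step: -26.2 kcal/mol less 2.9 kcal/mol gives -29.1 kcal/mol, where ωB97M-V/def2-TZVP gives -28.7 kcal/mol; 0.4 kcal/mol apart, inside the margin.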